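`[H]/N=[C:4](\[C:9](=O)O)[CH:5](C)[OH:2]`

Let us start at the board with the bonds. C9-O2 forms. C9-C4 breaks, and C5-O2 breaks as well. That is the whole ledger of made and broken bonds, and we can read it straight off the labelled reaction, `[H]/N=[C:4](\[C:9](=O)O)[CH:5](C)[OH:2]>>C[CH:5]=[C:4]=N.O=[C:9](O)[OH:2]`.

Now we look at who sits where in the reactant `[H]/N=[C:4](\[C:9](=O)O)[CH:5](C)[OH:2]`. C4 is the imine carbon. It carries the carboxylic acid carbon C9 on one side and C5 on the other side. C5 holds a methyl group, a hydrogen and the hydroxyl oxygen O2. The oxygen therefore has to leave C5 and arrive at C9, while C9 lets go of C4. What remains of the carbon chain is `C[CH:5]=[C:4]=N`, in which C5-C4 rises to a double bond. The acid carbon, with O2 now attached, goes off as `O=C(O)O`.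

We trace the reacting atoms with a finger: C9, C4, C5, O2, and back to C9. At the saddle point these reacting atoms form a ring of four atoms. The saddle point and the minima on both sides of it were optimised at B3LYP-D3(BJ)/def2-SVP in the gas phase, and every other level we bring in is a single point on those geometries.

So what is open? How high is the climb to this saddle point? And what does the number do when we take the same structures to one of the other two levels?

Here we need an energy, and we write our convention on the board: energies are given in electronic energy at B3LYP-D3(BJ)/def2-SVP in the gas phase, unless something else is named, and a barrier is counted from the minimum at the reactant end of the path.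

We take the shifts one after another, beginning with the level closest in name to the geometry's own. Going from B3LYP-D3(BJ)/def2-SVP to B3LYP/def2-SVP//B3LYP-D3(BJ)/def2-SVP, in electronic energy in the gas phase, moves the barrier, counted from the minimum at the reactant end of the path, by 0.3 kcal/mol, which counts as about the same. Next comes the other single-point level. Going from B3LYP-D3(BJ)/def2-SVP to M06-2X/def2-TZVP//B3LYP-D3(BJ)/def2-SVP, in electronic energy in the gas phase, raises the barrier, counted from the minimum at the reactant end of the path, by 7.2 kcal/mol.

Now we can write the barriers themselves underneath, in that same order of levels. With the saddle point and the minima on both sides kept as optimised at B3LYP-D3(BJ)/def2-SVP, the barrier in electronic energy above the minimum at the reactant end of the path in the gas phase comes to 70.5 kcal/mol at B3LYP-D3(BJ)/def2-SVP, 70.8 kcal/mol at B3LYP/def2-SVP and 77.7 kcal/mol at M06-2X/def2-TZVP.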